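`C/[CH:2]=[N+:8](/C)[O-:4].C[CH:9]=[S:5]`

A methyl group and a hydrogen sit on C2 of the nitrone `C/[CH:2]=[N+:8](/C)[O-:4]`, a further methyl group sits next door on N8, and O4 carries the negative charge. The thiocarbonyl compound `C[CH:9]=[S:5]` has a methyl group and a hydrogen on C9, with a bare S5 at the other end of its double bond. The product side is the single molecule `C[C@H:2]1[N:8](C)[O:4][C@@H:9](C)[S:5]1`. The step drawn here, read from left to right, is a 1,3-dipolar cycloaddition of a nitrone to a thiocarbonyl group.

Two new bonds appear on the product side: C2-S5 forms between the nitrone carbon and the sulfur, and O4-C9 forms between the nitrone oxygen and the thiocarbonyl carbon. C2-N8 drops to a single bond, and S5-C9 drops to a single bond. The positive charge on N8 and the negative charge on O4 are gone, and the product is a neutral, saturated five-membered ring made up of C2, N8, O4, C9 and S5. C2 carries a methyl group and a hydrogen beside N8 and S5, C9 carries a methyl group and a hydrogen beside O4 and S5, and each is drawn as a stereocentre.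

By reaction energy is meant the difference between the separate, relaxed molecules of the two sides; only the level of the energy changes: the geometries are those of B3LYP-D3(BJ)/def2-SVP; the energies are electronic, in the gas phase. This step's reaction energy is -29.3 kcal/mol at B3LYP-D3(BJ)/def2-SVP and -23.3 kcal/mol at B3LYP-D3(BJ)/def2-TZVP, a shift of +6.0 kcal/mol. Over 40 counted steps of this class, the shift has a median of +5.3 kcal/mol, eight of ten from +4.3 kcal/mol to +7.0 kcal/mol; among those counted, this step lies inside that span. As to a further step of the class, the estimate of the reaction energy at B3LYP-D3(BJ)/def2-TZVP is the value at B3LYP-D3(BJ)/def2-SVP plus 5.3 kcal/mol, usually to within 1.7 kcal/mol, as far as that span reaches from the median; the margin tells how well the one level can stand in for the other in this class, not how accurate either is. For this step the rule yields -29.3 kcal/mol plus 5.3 kcal/mol, that is -24.0 kcal/mol; at B3LYP-D3(BJ)/def2-TZVP the calculation gives -23.3 kcal/mol, 0.7 kcal/mol away, inside the margin.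

How often such an estimate holds was counted on some computed cases of the class; for further cases it may hold less often.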